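A: Take the groups on the reacting atoms in `CO[C:1](=O)[CH-:4][N+:8](C)(C)[C@H:5](C)[CH:6]=[CH2:3]>>CO[C:1](=O)[C@@H:4]([CH2:3]/[CH:6]=[CH:5]\C)[N:8](C)C`. C4 carries a formal negative charge and the ester group through C1, and it is bonded to N8, which carries a formal positive charge and two methyl groups.

B: And what stands on the far side of N8?

A: N8 is bonded to C5, which bears a methyl group and a vinyl group made of C6 and the methylene end C3. So C4 and C3 are linked through N8, C5 and C6 in the reactant.

B: Which bonds must change to reach the product as drawn?

A: C3-C4 forms and C5-N8 breaks. C6-C5 rises to a double bond and C3-C6 drops to a single bond. C5 is a stereocentre in the reactant. In the product C4 is one, and C5 is a carbon of the new double bond, still bearing its methyl group. Both formal charges are gone.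

A: The step drawn here, read from left to right, is a [2,3]-sigmatropic rearrangement of an allylic sulfonium or ammonium ylide.

B: Where do the structures come from?

A: The saddle point and the minima on both sides were optimised at B3LYP-D3(BJ)/def2-SVP in the gas phase. Four single points stand on those geometries.

B: Then two questions are open. How high is the barrier, and how far does the number differ from level to level?

A: The level is B3LYP-D3(BJ)/def2-SVP in the gas phase, the energies are given in electronic energy and a barrier is counted from the reactant at its lowest located minimum, unless something else is named. The calculation finds a barrier of 5.1 kcal/mol in electronic energy above the reactant at its lowest located minimum at B3LYP-D3(BJ)/def2-SVP in the gas phase.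

B: And the single points, one after another?

A: The opening one carries a barrier of 5.0 kcal/mol in electronic energy above the reactant at its lowest located minimum at B3LYP/def2-SVP//B3LYP-D3(BJ)/def2-SVP in the gas phase. The second has a barrier of 5.5 kcal/mol in electronic energy above the reactant at its lowest located minimum at B3LYP-D3(BJ)/def2-TZVP//B3LYP-D3(BJ)/def2-SVP in the gas phase. Next comes a barrier of 10.9 kcal/mol in electronic energy above the reactant at its lowest located minimum at M06-2X/6-311+G(d,p)//B3LYP-D3(BJ)/def2-SVP in the gas phase. The fourth has a barrier of 12.3 kcal/mol in electronic energy above the reactant at its lowest located minimum at ωB97M-V/def2-TZVP//B3LYP-D3(BJ)/def2-SVP in the gas phase.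

B: Now the whole step, from reactant to product. What energy does it have?

A: On the level of the geometries themselves, the step has a reaction energy that comes to -40.3 kcal/mol in electronic energy between the reactant and the product, each at its lowest located minimum at B3LYP-D3(BJ)/def2-SVP in the gas phase. The opening single point has a reaction energy that comes to -44.3 kcal/mol in electronic energy between the reactant and the product, each at its lowest located minimum at B3LYP/def2-SVP//B3LYP-D3(BJ)/def2-SVP in the gas phase. The second shows a reaction energy that comes to -38.8 kcal/mol in electronic energy between the reactant and the product, each at its lowest located minimum at B3LYP-D3(BJ)/def2-TZVP//B3LYP-D3(BJ)/def2-SVP in the gas phase. Then comes a reaction energy that comes to -37.6 kcal/mol in electronic energy between the reactant and the product, each at its lowest located minimum at M06-2X/6-311+G(d,p)//B3LYP-D3(BJ)/def2-SVP in the gas phase. The fourth closes the series with a reaction energy that comes to -39.2 kcal/mol in electronic energy between the reactant and the product, each at its lowest located minimum at ωB97M-V/def2-TZVP//B3LYP-D3(BJ)/def2-SVP in the gas phase.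

B: Back to the barrier. How far does each single point stand from the level of the geometries?

A: With B3LYP-D3(BJ)/def2-SVP as the reference, B3LYP/def2-SVP//B3LYP-D3(BJ)/def2-SVP moves the barrier, counted from the reactant at its lowest located minimum, by no more than 0.1 kcal/mol, in electronic energy in the gas phase: the two values count as about the same.

B: The second?

A: With B3LYP-D3(BJ)/def2-SVP as the reference, B3LYP-D3(BJ)/def2-TZVP//B3LYP-D3(BJ)/def2-SVP moves the barrier, counted from the reactant at its lowest located minimum, by no more than 0.4 kcal/mol, in electronic energy in the gas phase: the two values count as about the same.

B: The third?

A: With B3LYP-D3(BJ)/def2-SVP as the reference, M06-2X/6-311+G(d,p)//B3LYP-D3(BJ)/def2-SVP gives a barrier, counted from the reactant at its lowest located minimum, that is 5.8 kcal/mol higher, in electronic energy in the gas phase.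

B: And the fourth?

A: With B3LYP-D3(BJ)/def2-SVP as the reference, ωB97M-V/def2-TZVP//B3LYP-D3(BJ)/def2-SVP gives a barrier, counted from the reactant at its lowest located minimum, that is 7.2 kcal/mol higher, in electronic energy in the gas phase.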